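The question is how high the barrier of the step `FC(F)(F)C=[C:2]=[O:5].CC(C)[C:3](C)=[C:7]=O>>CC(C)[C@:3]1(C)/[C:2](=C/C(F)(F)F)[O:5][C:7]1=O` is, and on what that number depends.

Two bonds have to be made, C3-C2 and C7-O5. In the same step, C3-C7 drops to a single bond and C2-O5 drops to a single bond. Read off the drawing, the product carries a four-membered ring with an exocyclic double bond that bears the trifluoromethyl group. The ring carbon next to that double bond holds a methyl group and an isopropyl group. The step drawn here, read from left to right, is a [2+2] cycloaddition of two ketenes to a 4-alkylidene beta-lactone (the diketene type).

Three matters stay open. From which starting point is the barrier counted? What do other levels give on the same structures? And what happens to the number in a continuum medium?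

For the numbers, the level is ωB97M-V/def2-TZVP//B3LYP-D3(BJ)/def2-SVP in the gas phase, the energies are given in electronic energy and a barrier is counted from the separated molecules, unless something else is named. Counted that way, the step has a barrier of 12.9 kcal/mol above the separated molecules, in electronic energy at ωB97M-V/def2-TZVP//B3LYP-D3(BJ)/def2-SVP in the gas phase.

The separated molecules are one starting point, and the complex that the two partners form at the reactant end of the path is another. Measured from that complex, the step has a barrier of 16.7 kcal/mol above the complex of the two partners, in electronic energy at ωB97M-V/def2-TZVP//B3LYP-D3(BJ)/def2-SVP in the gas phase. How far apart do the two starting points lie at the level used for the geometries? Counted from the complex of the two partners the barrier in electronic energy at B3LYP-D3(BJ)/def2-SVP in the gas phase is 6.6 kcal/mol higher than counted from the separated molecules. The depth of the complex is no sharp number here: in a double-zeta basis close partners borrow each other's basis functions, and that lowers both the complex and the transition state by a few kcal/mol against the separated molecules.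

The next matter is the level of theory, with the structures left untouched. One set of structures, the saddle point and the minima on both sides as optimised at B3LYP-D3(BJ)/def2-SVP, gives a barrier in electronic energy above the separated molecules in the gas phase of 12.9 kcal/mol at B3LYP-D3(BJ)/def2-SVP, 15.3 kcal/mol at B3LYP-D3(BJ)/def2-TZVP, 11.2 kcal/mol at PBE0-D3(BJ)/def2-TZVP, 14.8 kcal/mol at ωB97X-D/def2-TZVP and 12.9 kcal/mol at ωB97M-V/def2-TZVP. Taken one at a time, with B3LYP-D3(BJ)/def2-SVP as the reference, B3LYP-D3(BJ)/def2-TZVP//B3LYP-D3(BJ)/def2-SVP gives a barrier, counted from the separated molecules, that is 2.4 kcal/mol higher, in electronic energy in the gas phase. With another functional, with B3LYP-D3(BJ)/def2-SVP as the reference, PBE0-D3(BJ)/def2-TZVP//B3LYP-D3(BJ)/def2-SVP gives a barrier, counted from the separated molecules, that is 1.7 kcal/mol lower, in electronic energy in the gas phase. The third comparison runs the same way: with B3LYP-D3(BJ)/def2-SVP as the reference, ωB97X-D/def2-TZVP//B3LYP-D3(BJ)/def2-SVP gives a barrier, counted from the separated molecules, that is 1.9 kcal/mol higher, in electronic energy in the gas phase.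

The medium comes last, with two solvents, each under two continuum models. For the first solvent, at B3LYP-D3(BJ)/def2-SVP, in electronic energy, a conductor-like polarizable continuum model of acetonitrile in place of the gas phase lowers the barrier, counted from the separated molecules, by 8.0 kcal/mol, and at B3LYP-D3(BJ)/def2-SVP, in electronic energy, the SMD (solvation model based on density) continuum model of acetonitrile in place of the gas phase lowers the barrier, counted from the separated molecules, by 8.0 kcal/mol. For the second solvent, at B3LYP-D3(BJ)/def2-SVP, in electronic energy, a conductor-like polarizable continuum model of toluene in place of the gas phase lowers the barrier, counted from the separated molecules, by 4.3 kcal/mol, and at B3LYP-D3(BJ)/def2-SVP, in electronic energy, the SMD (solvation model based on density) continuum model of toluene in place of the gas phase lowers the barrier, counted from the separated molecules, by 3.1 kcal/mol.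

Where does the step lead? The step has a reaction energy that comes to -24.7 kcal/mol between the minima at the two ends of the path, in electronic energy at B3LYP-D3(BJ)/def2-SVP in the gas phase. It also shows a reaction energy that comes to -28.0 kcal/mol between the minima at the two ends of the path, in electronic energy at ωB97M-V/def2-TZVP//B3LYP-D3(BJ)/def2-SVP in the gas phase.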